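Start with what sits on the atoms that react in `C=C(c1cccc(F)c1)/[CH:7]=[CH:6]\[CH:3]=[CH:2]/[CH3:4]>>C=C(c1cccc(F)c1)[CH2:7]/[CH:6]=[CH:3]\[CH:2]=[CH2:4]`. C4 is a methyl group on the alkene carbon C2, and H4 is one of its three hydrogens. C7 is an alkene carbon with one hydrogen of its own, and its neighbour outside the reacting chain is a carbon that bears a terminal methylene and a phenyl ring with a fluorine meta to the point of attachment. As drawn, from left to right, this step is a [1,5]-sigmatropic hydrogen shift.

The reactant is a neutral open-chain triene. Its three double bonds alternate with single bonds: the terminal methylene to the aryl-bearing carbon, then C7 to C6, then C3 to C2. The double bonds C6-C7 and C2-C3 are both drawn cis, and the methyl carbon C4 stands at the other end of the chain from C7. The reacting chain runs C4, C2, C3, C6, C7. The H4-C4 bond breaks and the H4-C7 bond forms. Along the chain, C4-C2 rises to a double bond and C3-C6 rises to a double bond, while C2-C3 drops to a single bond and C6-C7 drops to a single bond. The aryl ring, its fluorine and the double bond to the terminal methylene are untouched.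

In the product, C7 is a methylene carrying the former H4 and its original hydrogen, and it links the aryl-bearing alkene carbon to C6. C4 is now a terminal methylene, and C6, C3, C2 and C4 make up a new diene, with C3-C6 drawn cis.

Counted from the reactant at its lowest located minimum: electronic energies, gas phase, geometries from B3LYP-D3(BJ)/def2-SVP throughout. At M06-2X/def2-TZVP this step's barrier is 39.9 kcal/mol, at ωB97M-V/def2-TZVP 39.9 kcal/mol: a move by 0.0 kcal/mol. Of its class 502 steps are computed alike: for them that move has a median of +0.2 kcal/mol, and eight of ten lie between -0.4 kcal/mol and +1.0 kcal/mol: this step lies inside that span. The class's median move, +0.2 kcal/mol, is small: what counts on a next step of this class computed alike is the allowance: the barrier at M06-2X/def2-TZVP with the median added came within 0.8 kcal/mol of the barrier at ωB97M-V/def2-TZVP in eight of ten or more of these steps. Tried on this step: 40.1 kcal/mol expected, 39.9 kcal/mol found at ωB97M-V/def2-TZVP: off by 0.2 kcal/mol, inside the allowance.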